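One bond has to break in `CCO[C@@H:8]1[CH:9]=[C:4](C)[O:2]1>>CCO/[CH:8]=[CH:9]\[C:4](C)=[O:2]`, and that is O2-C8. Between atoms that start apart, nothing new has to be made. The reactant is a four-membered ring of O2, C4, C9 and C8, with the ethoxy group on C8 and a methyl group on C4. The three other ring bonds change their order: O2-C4 rises to a double bond, C9-C8 rises to a double bond, and C4-C9 drops to a single bond. What comes out is an open chain, with the ethoxy group still on C8 and the methyl group still on C4, and with O2 now a carbonyl oxygen on C4. The step drawn here, read from left to right, is a four-electron ring opening of a 2H-oxete.

As someone who makes molecules, I want to know what this opening costs. The saddle point and the minima on both sides of it were optimised at B3LYP-D3(BJ)/def2-SVP, and each further level here is a single point on those geometries. How high is the barrier at each level? What does the reaction energy come to? And how far apart do the numbers lie from one level to the next?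

The level is B3LYP-D3(BJ)/def2-SVP in the gas phase and the energies are given in electronic energy, unless something else is named; a barrier is counted from the reactant at its lowest located minimum. Opening the ring costs a 17.3 kcal/mol barrier in electronic energy above the reactant at its lowest located minimum at B3LYP-D3(BJ)/def2-SVP in the gas phase. The first single point, on the same geometries, comes to a 25.2 kcal/mol barrier in electronic energy above the reactant at its lowest located minimum at M06-2X/6-31G(d)//B3LYP-D3(BJ)/def2-SVP in the gas phase. The second single point, with the next basis set along, comes to a 23.6 kcal/mol barrier in electronic energy above the reactant at its lowest located minimum at M06-2X/6-311+G(d,p)//B3LYP-D3(BJ)/def2-SVP in the gas phase.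

Now the energy of the open chain against the ring. The calculation has a -26.4 kcal/mol reaction energy in electronic energy between the separate, relaxed molecules of the two sides at B3LYP-D3(BJ)/def2-SVP in the gas phase. The first single point gives a -21.2 kcal/mol reaction energy in electronic energy between the separate, relaxed molecules of the two sides at M06-2X/6-31G(d)//B3LYP-D3(BJ)/def2-SVP in the gas phase. The second gives a -22.4 kcal/mol reaction energy in electronic energy between the separate, relaxed molecules of the two sides at M06-2X/6-311+G(d,p)//B3LYP-D3(BJ)/def2-SVP in the gas phase.

Back to the barrier, with each single point set beside the number from the optimising level, in the same order. For the first, going from B3LYP-D3(BJ)/def2-SVP to M06-2X/6-31G(d)//B3LYP-D3(BJ)/def2-SVP, in electronic energy in the gas phase, raises the barrier, counted from the reactant at its lowest located minimum, by 7.9 kcal/mol. For the second, going from B3LYP-D3(BJ)/def2-SVP to M06-2X/6-311+G(d,p)//B3LYP-D3(BJ)/def2-SVP, in electronic energy in the gas phase, raises the barrier, counted from the reactant at its lowest located minimum, by 6.3 kcal/mol.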